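`C[N+:1]([CH-:7][C:3](Cl)=[CH2:8])=[CH2:9]>>C[N:1]1[CH:7]=[C:3](Cl)[CH2:8][CH2:9]1`

`C[N+:1]([CH-:7][C:3](C1CCC1)=[CH2:8])=[CH2:9]>>C[N:1]1[CH:7]=[C:3](C2CCC2)[CH2:8][CH2:9]1`

Taken from left to right as drawn, the one reaction is a 1,5-electrocyclisation of a C-vinyl azomethine ylide and so is the other.

The two structures differ in one group: the chloro member has a chlorine atom on C3, and the cyclobutyl member has a cyclobutyl ring there, bound to C3 through one ring carbon. The left-hand side of each reaction is an open chain: a methyl group on N1, which bears a formal positive charge, a double bond from N1 to the methylene carbon C9, a formal negative charge on C7, and a double bond from C3 to the methylene carbon C8. The right-hand side of each reaction is a neutral five-membered ring of N1, C7, C3, C8 and C9. In both members C9-C8 is the new bond, and it closes the ring. N1-C9 drops to a single bond, C3-C8 drops to a single bond, and C7-C3 rises to a double bond; the formal charges on N1 and C7 are gone. On either side the changed group stands on C3, an atom whose bonds to C7 and C8 change, and C3 is next to C8, one end of the new bond.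

What is compared throughout is the electronic reaction energy at B3LYP-D3(BJ)/def2-SVP; which member has the lower, that is the more negative, reaction energy is said only for differences above 1.0 kcal/mol; reactants and products keep their gas-phase structures, and the solvent model is applied to these in a single-point calculation; either member's reaction energy is a difference between the reactant and the product, each at its lowest located minimum: right-hand side less left-hand side.

In the gas phase the chloro member shows a reaction energy of -36.3 kcal/mol, the cyclobutyl member one of -39.6 kcal/mol: a difference of 3.3 kcal/mol, and the cyclobutyl member lies lower.

The chloro member has a reaction energy of -34.0 kcal/mol in a conductor-like polarizable continuum model of acetonitrile, the cyclobutyl member one of -37.5 kcal/mol; the difference comes to 3.5 kcal/mol, and the lower value belongs to the cyclobutyl member.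

Subtracting the chloro member's reaction energy from the cyclobutyl member's gives the energy of a formal exchange: the cyclobutyl member's reaction forwards, the chloro member's backwards.

Putting the conductor-like model of acetonitrile in place of the gas phase shifts the chloro member's reaction energy by +2.3 kcal/mol and the cyclobutyl member's by +2.1 kcal/mol; the difference was -3.3 kcal/mol and becomes -3.5 kcal/mol: a change of 0.2 kcal/mol.

For this class the count runs over 122 pairs, which draw on 78 reactions: the median shift of a reaction energy is 1.8 kcal/mol in size, the median change of a difference 0.7 kcal/mol; eight in ten differences change by 1.5 kcal/mol or less; a lower member can be named in the gas phase in 107 pairs: in the conductor-like model of acetonitrile the same member is lower in 93, the other in 1, and the call is too close in 13; this pair is part of that count.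

For one more pair from the class, estimate the difference in the conductor-like model of acetonitrile by the one in the gas phase; eight times out of ten the two lie within 1.5 kcal/mol; the ranking is kept in 93 of 107 ranked pairs; one reaction energy alone shifts by 1.8 kcal/mol in the median, at least double the 0.7 kcal/mol of a difference; the counts compare one setting with the other and give no verdict on the continuum model.

Held against that rule, this pair's difference changes by 0.2 kcal/mol, within the rule's 1.5 kcal/mol; the ranking is the same both times: the cyclobutyl member lies lower in the gas phase and in the conductor-like model of acetonitrile.

How often such an estimate holds was counted on some computed cases of the class; for further cases it may hold less often.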